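`[H]/N=C(\C)[NH:2][O:9][CH2:5]C`

Let us begin with the bonds. C5-N2 forms and C5-O9 breaks, and nothing else on the board changes its connectivity. We draw the reactant `[H]/N=C(\C)[NH:2][O:9][CH2:5]C`: an amidine carbon bearing a methyl group and an imine nitrogen, then N2 with its hydrogen, then O9, then the ethyl group attached through C5. In the product `[H]/N=C(\C)[N@H+:2]([O-:9])[CH2:5]C` the ethyl group stands on N2, which now carries four substituents and a formal positive charge, while O9 keeps only its bond to N2 and carries a formal negative charge. The whole step is `[H]/N=C(\C)[NH:2][O:9][CH2:5]C>>[H]/N=C(\C)[N@H+:2]([O-:9])[CH2:5]C`.

So the methylene carbon C5 moves from one atom to its direct neighbour, and the nitrogen-oxygen bond stays in place throughout. A neutral molecule turns into one with separated formal charges on adjacent atoms. That is all the drawings tell us.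

Now we need energies, and we must say where they come from. One saddle point and the two minima beside it were optimised once, and every further level is a single point on those structures. For the convention, the level is B3LYP-D3(BJ)/def2-SVP in the gas phase and the energies are given in electronic energy, unless something else is named; a barrier is counted from the minimum at the reactant end of the path.

What do we want to know? How high is the barrier for this shift of the ethyl group? What does each of the other levels give for it? How many kilocalories separate the geometry's own level from the others? And what is the price of the charge-separated product?

We take the barrier and go through the levels by name, one after another: the barrier in electronic energy above the minimum at the reactant end of the path in the gas phase, always with the saddle point and the minima on both sides as optimised at B3LYP-D3(BJ)/def2-SVP, comes to 75.2 kcal/mol at B3LYP-D3(BJ)/def2-SVP, 75.4 kcal/mol at B3LYP/def2-SVP, 77.3 kcal/mol at M06-2X/def2-TZVP and 74.7 kcal/mol at ωB97M-V/def2-TZVP.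

Next to the reaction energy, in the same order of levels. As the opening entry we write down a reaction energy in electronic energy between the minima at the two ends of the path at B3LYP-D3(BJ)/def2-SVP in the gas phase that comes to 19.6 kcal/mol. Beside it on the board stands a reaction energy in electronic energy between the minima at the two ends of the path at B3LYP/def2-SVP//B3LYP-D3(BJ)/def2-SVP in the gas phase that comes to 20.6 kcal/mol. The third entry is a reaction energy in electronic energy between the minima at the two ends of the path at M06-2X/def2-TZVP//B3LYP-D3(BJ)/def2-SVP in the gas phase that comes to 16.9 kcal/mol. The fourth entry is a reaction energy in electronic energy between the minima at the two ends of the path at ωB97M-V/def2-TZVP//B3LYP-D3(BJ)/def2-SVP in the gas phase that comes to 16.5 kcal/mol.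

Finally the shifts of the barrier against the geometry's own level. On the dispersion term we note that at B3LYP-D3(BJ)/def2-SVP, in electronic energy, the D3(BJ) dispersion term moves the barrier, counted from the minimum at the reactant end of the path, by 0.2 kcal/mol, which counts as about the same. For the next level on our list, in electronic energy in the gas phase, the change from B3LYP-D3(BJ)/def2-SVP to M06-2X/def2-TZVP//B3LYP-D3(BJ)/def2-SVP raises the barrier, counted from the minimum at the reactant end of the path, by 2.0 kcal/mol. And for the remaining one, in electronic energy in the gas phase, the change from B3LYP-D3(BJ)/def2-SVP to ωB97M-V/def2-TZVP//B3LYP-D3(BJ)/def2-SVP moves the barrier, counted from the minimum at the reactant end of the path, by 0.5 kcal/mol, which counts as about the same.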